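Let us begin with what the two paths have in common: they start from one molecule, and we put it on the board with its atoms labelled, `C=C/[C:10](C(C)C)=[CH:4]\[CH:9]=[CH:11]/[CH3:3]`. Reading along the chain, we find a methyl carbon, C3, carrying the hydrogen H3, then C11 double-bonded to C9, then C4 double-bonded to C10. C10 carries an isopropyl group and a vinyl group. The other labelling, `CC(C)/[C:10]([CH:6]=[CH2:7])=[CH:4]/[CH:9]=[CH:11]\[CH3:3]`, writes that vinyl group out as C6 and C7, with C7 as its methylene end. Counting the vinyl group, we have three carbon-carbon double bonds alternating with single bonds along one chain.

In both paths H3-C3 breaks. In both paths C3-C11 rises to a double bond, C11-C9 drops to a single bond, C9-C4 rises to a double bond and C4-C10 drops to a single bond. The fork lies in where H3 lands.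

One branch is the one-five hydrogen shift to Z-alkene, `C=C/[C:10](C(C)C)=[CH:4]\[CH:9]=[CH:11]/[CH3:3]>>C=C[C@@H:10](C(C)C)/[CH:4]=[CH:9]\[CH:11]=[CH2:3]`. Here H3-C10 forms, and the hydrogen ends on the carbon that bears the isopropyl group and the vinyl group. The product is `[CH2:3]=[CH:11]/[CH:9]=[CH:4]\[C@@H:10](C=C)C(C)C`, in which C10 carries four single bonds. The other branch is the one-seven hydrogen shift to ZZ-alkenes, `CC(C)/[C:10]([CH:6]=[CH2:7])=[CH:4]/[CH:9]=[CH:11]\[CH3:3]>>CC(C)[C:10](=[CH:6]/[CH3:7])/[CH:4]=[CH:9]\[CH:11]=[CH2:3]`. Here H3-C7 forms, at the methylene end of the vinyl group. C10-C6 rises to a double bond, C6-C7 drops to a single bond, and the product is `[CH2:3]=[CH:11]/[CH:9]=[CH:4]\[C:10](=[CH:6]/[CH3:7])C(C)C`, with C7 as a new methyl group.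

We have one hydrogen, two landing sites and three questions for the board. Where does each transition state stand between its two ends? How high is each barrier? And what separates the two saddle points?

We follow the hydrogen on its way to C10. The bond orders are of Wiberg's kind, in the IAO basis, at B3LYP-D3(BJ)/def2-SVP. With that settled, H3-C10 stands at 47% of its change in bond order at the transition state of the one-five hydrogen shift to Z-alkene path. And the bond that H3 is leaving? H3-C3 and H3-C10 are about equally far along at the transition state of the one-five hydrogen shift to Z-alkene path.

Now the hydrogen on its way to C7. H3-C7 stands at 48% of its change in bond order at the transition state of the one-seven hydrogen shift to ZZ-alkenes path. We look at both bonds to H3 here as well: at the transition state of the one-seven hydrogen shift to ZZ-alkenes path, H3-C3 and H3-C7 are about equally far along.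

We turn to the heights, and the convention goes on the board with them: unless the sentence names something else, read every energy as electronic energy at ωB97M-V/def2-TZVP on geometries from B3LYP-D3(BJ)/def2-SVP in the gas phase and every barrier as measured from the reactant at its lowest located minimum. Both branches share their reactant, `C=C/C(=C\C=C/C)C(C)C`, and each path has its barrier from that one reference. Setting the two barriers next to each other, from the one-seven hydrogen shift to ZZ-alkenes path to the one-five hydrogen shift to Z-alkene path the barrier in electronic energy above the reactant at its lowest located minimum at ωB97M-V/def2-TZVP//B3LYP-D3(BJ)/def2-SVP in the gas phase goes up by 14.0 kcal/mol, from 28.4 kcal/mol to 42.4 kcal/mol. On these numbers, the one-seven hydrogen shift to ZZ-alkenes path is favoured over the one-five hydrogen shift to Z-alkene path, of the paths computed.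

What separates the two saddle points, then? We can ask about the progress of the bonds that change hands. The two paths are about the same in the mean share of their change in bond order that the two forming and breaking bonds have made, the share of its change in bond order that H3-C3 has made and the synchronicity, all at the transition state. And where on the path does each one lie? The transition state is central in both paths.

What does differ stands in the drawings. The receiving atom in the one-five shift is C10, a carbon bearing two carbon substituents besides C4. In the one-seven shift it is C7, a carbon at the end of the chain. In the one-five product the vinyl group stands apart from the other two double bonds, with C10 between them, and C10 is a stereocentre. In the one-seven product all three double bonds still alternate with single bonds along one chain. How do these two products stand against the reactant? The reaction energy in electronic energy between the reactant and the product, each at its lowest located minimum at ωB97M-V/def2-TZVP//B3LYP-D3(BJ)/def2-SVP in the gas phase on the one-five hydrogen shift to Z-alkene path, 4.5 kcal/mol, is higher than that on the one-seven hydrogen shift to ZZ-alkenes path, -0.6 kcal/mol. One more pair of barriers goes on the board: the barrier in electronic energy above the reactant at its lowest located minimum at B3LYP-D3(BJ)/def2-SVP in the gas phase on the one-five hydrogen shift to Z-alkene path, 40.7 kcal/mol, is higher than that on the one-seven hydrogen shift to ZZ-alkenes path, 22.5 kcal/mol.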